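The question: for the step `c1csc([C:8]#[N+:2][O-:7])c1.N#C[C:6]#[C:1]C#N>>N#C[c:6]1[c:8](-c2cccs2)[n:2][o:7][c:1]1C#N`, which number is "the barrier", and how far does that number depend on the way it is quoted?

Two bonds have to be made, C8-C6 and O7-C1, and the drawing shows none that has to be broken outright. C8-N2 is drawn as a triple bond in the reactant, and C6-C1 is drawn as a triple bond between the two carbons that carry the cyano groups; both end up inside the ring of the product. That product is a ring of five atoms, with the thiophene ring on C8 and a cyano group on each of C6 and C1. As drawn, from left to right, this step is a 1,3-dipolar cycloaddition of a nitrile oxide to an alkyne.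

How high is the saddle point on the way to that ring? Does its height stay one number when the kind of energy, the level or the medium changes?

Here the level is ωB97M-V/def2-TZVP//B3LYP-D3(BJ)/def2-SVP in the gas phase, energies are told in electronic energy and a barrier is measured from the separated molecules, save where something else is named. For this saddle point the calculation gives a 9.4 kcal/mol barrier above the separated molecules, in electronic energy at ωB97M-V/def2-TZVP//B3LYP-D3(BJ)/def2-SVP in the gas phase.

Now the kind of energy changes, one term at a time, on that same saddle point. First on the ladder comes a 9.7 kcal/mol barrier above the separated molecules, in electronic energy with zero-point energy at ωB97M-V/def2-TZVP//B3LYP-D3(BJ)/def2-SVP in the gas phase. The next entry is a 9.3 kcal/mol barrier above the separated molecules, in enthalpy at ωB97M-V/def2-TZVP//B3LYP-D3(BJ)/def2-SVP in the gas phase.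

The free energy of activation is the difference in Gibbs free energy between the saddle point and the separated reactants at a given temperature and standard state.

Its harmonic form carries a 20.0 kcal/mol barrier above the separated molecules, in free energy (harmonic, 1 atm) at ωB97M-V/def2-TZVP//B3LYP-D3(BJ)/def2-SVP in the gas phase. With the low modes treated separately, the calculation yields a 21.1 kcal/mol barrier above the separated molecules, in free energy (low modes after Grimme, 1 atm) at ωB97M-V/def2-TZVP//B3LYP-D3(BJ)/def2-SVP in the gas phase. The standard state is the remaining choice, and a change of it gives an 18.1 kcal/mol barrier above the separated molecules, in free energy (harmonic, 1 M) at ωB97M-V/def2-TZVP//B3LYP-D3(BJ)/def2-SVP in the gas phase. The same change with the low-mode treatment gives a 19.2 kcal/mol barrier above the separated molecules, in free energy (low modes after Grimme, 1 M) at ωB97M-V/def2-TZVP//B3LYP-D3(BJ)/def2-SVP in the gas phase.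

Next the structures stay fixed and only the method for the energy changes. Level after level on the same structures (the saddle point and the minima on both sides, from B3LYP-D3(BJ)/def2-SVP), the barrier in electronic energy above the separated molecules in the gas phase reads 7.3 kcal/mol at B3LYP-D3(BJ)/def2-SVP, 9.9 kcal/mol at M06-2X/6-31G(d), 7.1 kcal/mol at PBE0-D3(BJ)/def2-SVP and 9.4 kcal/mol at ωB97M-V/def2-TZVP. Each comparison now runs against the level of the geometry. From B3LYP-D3(BJ)/def2-SVP to M06-2X/6-31G(d)//B3LYP-D3(BJ)/def2-SVP the barrier, counted from the separated molecules, rises by 2.6 kcal/mol; both barriers are in electronic energy in the gas phase. In the other comparison, from B3LYP-D3(BJ)/def2-SVP to PBE0-D3(BJ)/def2-SVP//B3LYP-D3(BJ)/def2-SVP the barrier, counted from the separated molecules, moves by 0.2 kcal/mol: the two values count as about the same; both barriers are in electronic energy in the gas phase.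

The medium comes last, with two solvents and two continuum models for each. The first solvent comes through both models: at B3LYP-D3(BJ)/def2-SVP, in electronic energy, a conductor-like polarizable continuum model of acetonitrile in place of the gas phase moves the barrier, counted from the separated molecules, by 0.0 kcal/mol: the two values count as about the same; at B3LYP-D3(BJ)/def2-SVP, in electronic energy, the SMD (solvation model based on density) continuum model of acetonitrile in place of the gas phase moves the barrier, counted from the separated molecules, by 0.3 kcal/mol: the two values count as about the same. The second solvent comes next: at B3LYP-D3(BJ)/def2-SVP, in electronic energy, a conductor-like polarizable continuum model of toluene in place of the gas phase moves the barrier, counted from the separated molecules, by 0.0 kcal/mol: the two values count as about the same; at B3LYP-D3(BJ)/def2-SVP, in electronic energy, the SMD (solvation model based on density) continuum model of toluene in place of the gas phase raises the barrier, counted from the separated molecules, by 1.2 kcal/mol.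

The path ends at the ring drawn above. The step shows a reaction energy of -67.7 kcal/mol between the minima at the two ends of the path, in electronic energy at B3LYP-D3(BJ)/def2-SVP in the gas phase. It has a reaction energy of -78.8 kcal/mol between the minima at the two ends of the path, in electronic energy at ωB97M-V/def2-TZVP//B3LYP-D3(BJ)/def2-SVP in the gas phase.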